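`N#CC[N:2]=[N+:9]=[N-:1].N#CC[CH:8]=[CH2:5]`

What has to change for this step to happen? N2-C5 forms and N1-C8 forms. These two new bonds join the azide `N#CCN=[N+]=[N-]` and the alkene `C=CCC#N`, written with labels as `N#CC[N:2]=[N+:9]=[N-:1].N#CC[CH:8]=[CH2:5]>>N#CC[N:2]1[N:9]=[N:1][C@@H:8](CC#N)[CH2:5]1`. N2 carries a cyanomethyl group, and so does C8. In the drawn structures C5-C8 and N2-N9 each drop to a single bond, and the product `N#CC[C@H]1CN(CC#N)N=N1` holds a ring of three nitrogen atoms and two carbon atoms. At the saddle point the reacting atoms form a ring of five atoms.

On which structures does any energy rest? The saddle point and the minima on both sides were optimised at B3LYP-D3(BJ)/def2-SVP in the gas phase, and every other level named below is a single point on those geometries. What does a number mean in what comes next? The convention is this: unless something else is named, an energy here is an electronic energy at B3LYP-D3(BJ)/def2-SVP in the gas phase, and a barrier is counted from the separated molecules.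

How high is the barrier at the geometry's own level? The optimised structures yield a 10.6 kcal/mol barrier in electronic energy above the separated molecules at B3LYP-D3(BJ)/def2-SVP in the gas phase. What share of that number belongs to the dispersion term? Here, at B3LYP-D3(BJ)/def2-SVP, in electronic energy, the D3(BJ) dispersion term lowers the barrier, counted from the separated molecules, by 7.5 kcal/mol. With that term left out, the calculation finds an 18.1 kcal/mol barrier in electronic energy above the separated molecules at B3LYP/def2-SVP//B3LYP-D3(BJ)/def2-SVP in the gas phase.

What do the remaining levels say of the same climb? One single point has a 10.4 kcal/mol barrier in electronic energy above the separated molecules at PBE0-D3(BJ)/def2-SVP//B3LYP-D3(BJ)/def2-SVP in the gas phase. Next come a 15.4 kcal/mol barrier in electronic energy above the separated molecules at M06-2X/6-311+G(d,p)//B3LYP-D3(BJ)/def2-SVP in the gas phase and an 18.9 kcal/mol barrier in electronic energy above the separated molecules at M06-2X/def2-TZVP//B3LYP-D3(BJ)/def2-SVP in the gas phase. The final entry is a 19.3 kcal/mol barrier in electronic energy above the separated molecules at ωB97X-D/def2-TZVP//B3LYP-D3(BJ)/def2-SVP in the gas phase.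

And what is released once the ring has closed? The computed answer at the geometry's own level is a reaction energy in electronic energy between the separate, relaxed molecules of the two sides at B3LYP-D3(BJ)/def2-SVP in the gas phase that comes to -31.6 kcal/mol. A second value for the same quantity is a reaction energy in electronic energy between the separate, relaxed molecules of the two sides at M06-2X/def2-TZVP//B3LYP-D3(BJ)/def2-SVP in the gas phase that comes to -31.1 kcal/mol.

How far does each barrier stand from that of the geometry's own level? In the same order of levels, set against B3LYP-D3(BJ)/def2-SVP, PBE0-D3(BJ)/def2-SVP//B3LYP-D3(BJ)/def2-SVP moves the barrier, counted from the separated molecules, by 0.2 kcal/mol, which counts as about the same, both in electronic energy in the gas phase. Then, set against B3LYP-D3(BJ)/def2-SVP, M06-2X/6-311+G(d,p)//B3LYP-D3(BJ)/def2-SVP raises the barrier, counted from the separated molecules, by 4.8 kcal/mol, both in electronic energy in the gas phase. Set against B3LYP-D3(BJ)/def2-SVP, M06-2X/def2-TZVP//B3LYP-D3(BJ)/def2-SVP raises the barrier, counted from the separated molecules, by 8.3 kcal/mol, both in electronic energy in the gas phase. Set against B3LYP-D3(BJ)/def2-SVP, ωB97X-D/def2-TZVP//B3LYP-D3(BJ)/def2-SVP raises the barrier, counted from the separated molecules, by 8.6 kcal/mol, both in electronic energy in the gas phase.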